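What stands on and next to the reacting atoms? In `O=[C:2]=[CH:7]Br.Fc1ccc([CH:3]=[O:8])cc1>>O=[C:2]1[C@H:7](Br)[C@@H:3](c2ccc(F)cc2)[O:8]1`, C7 carries a bromine atom and a hydrogen, and its neighbour C2 is the carbonyl carbon of the ketene. C3 carries a hydrogen and a para-fluorophenyl group, and its neighbour O8 is the aldehyde oxygen.

As drawn, from left to right, this step is a [2+2] cycloaddition of a ketene with a carbonyl compound to a beta-lactone.

Which molecules stand on each side? The left side holds two: bromoketene, `O=C=CBr`, and para-fluorobenzaldehyde, `O=Cc1ccc(F)cc1`. The right side holds one, the beta-lactone `O=C1O[C@H](c2ccc(F)cc2)[C@H]1Br`, whose four-membered ring consists of three carbons and one oxygen.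

Which bonds are new on the product side? Two bonds form. C7-C3 joins the bromine-bearing carbon of the ketene to the former aldehyde carbon, and C2-O8 joins the ketene's carbonyl carbon to the former aldehyde oxygen.

What becomes of the double bonds at these atoms? C7-C2 drops to a single bond. C3-O8 drops to a single bond as well.

What does the drawing add at the new ring atoms? C7 and C3 are each a stereocentre, drawn with a defined configuration.

Only the level of the energy changes: the geometries are those of B3LYP-D3(BJ)/def2-SVP; a reaction energy is the difference between the separate, relaxed molecules of the two sides; the comparison is of electronic energies in the gas phase.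

This step's reaction energy is -25.4 kcal/mol at B3LYP/def2-SVP and -30.9 kcal/mol at B3LYP-D3(BJ)/def2-SVP, a shift of -5.5 kcal/mol.

Within the class, over 383 counted steps, shifts run from -7.2 kcal/mol to -4.3 kcal/mol in eight cases of ten, with a median of -5.6 kcal/mol; this step is among those counted and lies inside that span.

Given a further step of the class, the reaction energy at B3LYP-D3(BJ)/def2-SVP is estimated as the one at B3LYP/def2-SVP less 5.6 kcal/mol, with a margin of 1.6 kcal/mol, that span's farthest reach from its median; it is the shift's spread that the margin measures: how near either level comes to the true value is another matter.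

Worked on this step, -25.4 kcal/mol less 5.6 kcal/mol makes -31.0 kcal/mol; at B3LYP-D3(BJ)/def2-SVP the calculation gives -30.9 kcal/mol, a gap of 0.1 kcal/mol, inside the margin.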